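`CC[C:5](=[O:2])/[C:3](C(F)F)=[C:4](/C)[O:7][C:9](C)=O`

Which bonds have to be made and which broken among O2, O7 and C9 in `CC[C:5](=[O:2])/[C:3](C(F)F)=[C:4](/C)[O:7][C:9](C)=O>>CC/[C:5]([O:2][C:9](C)=O)=[C:3](\C(F)F)[C:4](C)=[O:7]`? The step drawn here, read from left to right, is a 1,5-shift of an acyl group between the two oxygens of an enol ester of a 1,3-dicarbonyl compound.

Take the left side of the arrow and read along the chain O2, C5, C3, C4, O7: five atoms, with an oxygen at each end. O2 is a carbonyl oxygen, doubly bonded to C5. C5 bears an ethyl group and is singly bonded to C3. C3 bears a difluoromethyl group and is doubly bonded to C4. C4 bears a methyl group and is singly bonded to O7. And what is C9? It is the carbonyl carbon of an acetyl group, bonded to O7, and you find its own oxygen and its methyl group as drawn on both sides of the arrow.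

So what has to happen at C9? O7-C9 breaks and O2-C9 forms: one bond is lost and one is new, and both are bonds of C9. Is that the whole change? No, because the chain has to be rewritten as well. O2-C5 drops to a single bond. C5-C3 rises to a double bond. C3-C4 drops to a single bond. C4-O7 rises to a double bond. That makes four bonds of the chain that change their order, and none of them breaks or forms.

What is new on the right side? It is again an enol ester: the acetyl group stands on O2, C5 bears that oxygen beside its ethyl group, and O7 is the carbonyl oxygen of a ketone at C4.

B3LYP-D3(BJ)/def2-SVP, gas phase, for energies, geometries and harmonic frequencies alike; in this class one molecule passes through the saddle point, and both barriers count from the reactant at its lowest located minimum. The energy that vibrations keep at absolute zero, the zero-point energy, differs between starting point and saddle point: that difference is added. A correction of -0.5 kcal/mol leads from 11.2 kcal/mol in electronic energy to 10.7 kcal/mol with zero-point energy. 213 reactions counted for the class: a median correction of -0.5 kcal/mol, four in five between -0.9 kcal/mol and -0.3 kcal/mol. A margin of 0.4 kcal/mol around the electronic barrier less 0.5 kcal/mol took in at least four in five of these reactions: keep it for a further reaction. Here: 11.2 kcal/mol less 0.5 kcal/mol leaves 10.7 kcal/mol, against 10.7 kcal/mol computed: 0.0 kcal/mol apart, inside the margin.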